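How high is the barrier for the step `C/[C:8](N)=[C:4](N)\[C:9](C)=[C:6](/C)O>>C[C:8]1(N)[C:4](N)=[C:9](C)[C:6]1(C)O`, and what does its transition state look like?

The forecaster pictured a thermal four-electron ring closure on first sight of these structures. It reasoned that the diene running from C8 through C4 and C9 to C6 would join its two ends and leave a four-membered ring.

Let us look at the drawing, atom by atom. C8 and C4 are joined by a double bond, C9 and C6 by another, and a single bond links C4 to C9. On the right of the arrow C6-C8 forms, which closes a ring of four carbons. C4-C8 drops to a single bond, C6-C9 drops to a single bond, and C4-C9 rises to a double bond. One bond forms, and the other three change order. C8 carries a methyl and an amino group, C4 an amino group, C9 a methyl group, and C6 a methyl and a hydroxyl group.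

Now follow the forecaster toward your barrier. The forecaster reasoned that C6 and C8 would both become quaternary centres, and that the groups on them would press against each other as the ends approached. That pressure was thought to push the barrier above the one for a bare diene. It reasoned that the amino and hydroxyl groups should temper this cost somewhat, but that the price of interrupting the conjugation would remain.

On to your second question. The forecaster argued that the closure should be uphill, since two conjugated double bonds would be traded for a four-membered ring and one double bond. It concluded that such a step should place the transition state near the product side. It expected a late transition state with the new C6-C8 bond already fairly short.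

Now we can leave the pencil and open the calculation, one item at a time. We start by fixing the convention: unless something else is named, an energy here is an electronic energy at ωB97M-V/def2-TZVP on geometries from B3LYP-D3(BJ)/def2-SVP in the gas phase, and a barrier is counted from the minimum at the reactant end of the path. The path crests at a structure with a single imaginary frequency of 222i cm-1, and the path runs in one stage.

The climb itself comes out as a barrier of 33.2 kcal/mol in electronic energy above the minimum at the reactant end of the path at ωB97M-V/def2-TZVP//B3LYP-D3(BJ)/def2-SVP in the gas phase. The blind forecast of 41.0 kcal/mol for the barrier in electronic energy above the minimum at the reactant end of the path at ωB97M-V/def2-TZVP//B3LYP-D3(BJ)/def2-SVP in the gas phase lies 7.8 kcal/mol over the calculated value. For the step as a whole, the calculation has a reaction energy of 5.3 kcal/mol in electronic energy between the minima at the two ends of the path at ωB97M-V/def2-TZVP//B3LYP-D3(BJ)/def2-SVP in the gas phase.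

Next comes the new bond, which the optimised structures give as a C6-C8 distance of 1.62 Å at the product end of the path and a C6-C8 distance of 2.23 Å at the transition state. The forecast of 2.12 Å for C6-C8 is 0.11 Å shorter than the calculated value and counts as a hit.

How far has each bond come? We need a scale for that: bond orders are Wiberg bond orders in the IAO basis and charges are IAO charges, at B3LYP-D3(BJ)/def2-SVP. Take the charges on the two ends of the new bond. C8 shows a charge of 0.08 e on C8 at the reactant end of the path beside a charge of 0.07 e on C8 at the transition state. C6 shows a charge of 0.19 e on C6 at the reactant end of the path beside a charge of 0.18 e on C6 at the transition state.

Now the bonds themselves. The forming bond has a C6-C8 bond order of 0.39, and C6-C8 stands at 42% of its change in bond order. The three bonds of the chain show a C4-C8 bond order of 1.21, a C4-C9 bond order of 1.45 and a C6-C9 bond order of 1.25. The blind forecast that the transition state would be late does not hold: the transition state is central.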